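`CCO[C:1](/[CH:5]=[N:2]/C)=[N+:3]=[N-:9]`

The question is how the open-chain reactant turns into its ring product: which bond forms, where the transition state lies and how high the barrier is.

C1 carries the ethoxy group and the diazo group, in which N3 is the inner nitrogen, with the formal plus charge, and N9 the terminal nitrogen, with the formal minus charge. The neighbour of C1 is C5, which carries one hydrogen and stands in a double bond to N2, and N2 carries the methyl group. The reaction as drawn is `CCO[C:1](/[CH:5]=[N:2]/C)=[N+:3]=[N-:9]>>CCO[c:1]1[cH:5][n:2](C)[n:9][n:3]1`. The step drawn here, read from left to right, is a ring closure of an alpha-diazoimine to a 1,2,3-triazole.

The product has a five-membered ring, and its drawing holds no formal charges. Going round that ring, one meets C1, C5, N2, N9 and N3, and N3 is bonded to C1 again. The ethoxy group is still on C1 and the methyl group still on N2. One bond is new as drawn: N2-N9 forms, joining the terminal nitrogen of the diazo group to the nitrogen of the imine. No bond breaks as drawn. C5-C1, N2-C5 and N3-N9 link the same atoms on both sides. The open matters are the height of the barrier on the way to N2-N9, the place of the transition state, and how the bonds change along the path.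

By bond order is meant the Wiberg bond order in the IAO basis. Barriers are counted from the minimum at the reactant end of the path; unless something else is named they are given in electronic energy, in the gas phase, at B3LYP-D3(BJ)/def2-SVP.

Where does the transition state lie? The transition state lies at 24% of the stretch of the path in which the bonds change. Judged by how far the bond changes have come, the transition state is early. The bond to look at there is N2-N9. 24% into the stretch of the path in which the bonds change, the electronic energy at B3LYP-D3(BJ)/def2-SVP in the gas phase stands at 6.0 kcal/mol above the minimum at the reactant end of the path; N2-N9 is 2.38 Å long (bond order 0.27).

How high is the barrier? The calculation finds a 6.0 kcal/mol barrier in electronic energy above the minimum at the reactant end of the path at B3LYP-D3(BJ)/def2-SVP in the gas phase. Beside it stands a 7.8 kcal/mol barrier in electronic energy above the minimum at the reactant end of the path at ωB97M-V/def2-TZVP//B3LYP-D3(BJ)/def2-SVP in the gas phase.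

In how many stages do the bonds change? Along the path the bonds change in one stage.

The next point to look at concerns N2-N9 again. 52% into the stretch of the path in which the bonds change, the electronic energy at B3LYP-D3(BJ)/def2-SVP in the gas phase stands at 3.6 kcal/mol above the minimum at the reactant end of the path; N2-N9 is 2.02 Å long (bond order 0.55).

The point at 52% of that stretch is not the path's end: its energy stands 36.0 kcal/mol above the minimum at the product end of the path. The whole step comes out with a -32.4 kcal/mol reaction energy in electronic energy between the minima at the two ends of the path at B3LYP-D3(BJ)/def2-SVP in the gas phase.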